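The question: which bonds change in the step `C[C:7]1=[CH:10][CH2:8][S:3](=O)(=O)[CH2:4][CH:6]=[C:2]1C#N>>C/[C:7]([CH:10]=[CH2:8])=[C:2](\C#N)[CH:6]=[CH2:4].O=[S:3]=O`, and where does this step stand in its class?

S3 carries two oxygen atoms and is bonded to two methylene carbons, C4 and C8. C4 is bonded to C6 and C8 to C10, each of these a carbon with one hydrogen. C6 is doubly bonded to C2 and C10 to C7, and C2 is bonded to C7. C2 bears the cyano group and C7 a methyl group.

The step drawn here, read from left to right, is a cheletropic loss of sulfur dioxide from a 2,7-dihydrothiepine 1,1-dioxide to a hexa-1,3,5-triene whose middle double bond is cis along the chain. In the triene that forms, the chain runs cis through the middle double bond, so the two other groups on that bond, one of them a methyl group, stand cis to each other; whether the bond is labelled E or Z depends only on the priority ranks of its groups.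

The reactant `C[C:7]1=[CH:10][CH2:8][S:3](=O)(=O)[CH2:4][CH:6]=[C:2]1C#N` is a seven-membered ring. On the product side stand two molecules: the open chain `[CH2:8]=[CH:10]/[C:7](C)=[C:2](/C#N)[CH:6]=[CH2:4]`, whose carbons run C8, C10, C7, C2, C6, C4, and sulfur dioxide `O=[S:3]=O`, made of S3 and its two oxygen atoms. C8-S3 breaks and C4-S3 breaks. The chain holds no bond between atoms that stand apart in the ring. C8-C10 rises to a double bond, C6-C4 rises to a double bond and C7-C2 rises to a double bond; C10-C7 drops to a single bond and C2-C6 drops to a single bond.

A reaction energy is the difference between the separate, relaxed molecules of the two sides; the comparison is of electronic energies in the gas phase; the geometries come from B3LYP-D3(BJ)/def2-SVP and stay the same at both levels. For this step the calculation gives a reaction energy of 10.4 kcal/mol at B3LYP-D3(BJ)/def2-SVP and of 18.4 kcal/mol at ωB97M-V/def2-TZVP: a shift of +8.0 kcal/mol. Among the 137 steps counted for this class, shifts run from +5.3 kcal/mol to +8.6 kcal/mol in eight cases of ten, with a median of +7.2 kcal/mol; this step, one of those counted, lies inside that span. With a further step of this class in hand, add 7.2 kcal/mol to its reaction energy at B3LYP-D3(BJ)/def2-SVP to estimate the one at ωB97M-V/def2-TZVP, give or take 1.9 kcal/mol, that span's farthest reach from its median; that margin is on the change of level alone. For this step the rule yields 10.4 kcal/mol plus 7.2 kcal/mol, that is 17.6 kcal/mol, against 18.4 kcal/mol at ωB97M-V/def2-TZVP; the difference, 0.8 kcal/mol, is inside the margin.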